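`Br[c:11]1[n:5][n:3][cH:7][n:9][n:6]1.CO[C:4]#[CH:10]>>CO[C:4]1=[CH:10][C@@H:7]2[N:3]=[N:5][C@@:11]1(Br)[N:6]=[N:9]2`

`CC(C)C[c:11]1[n:5][n:3][cH:7][n:9][n:6]1.CO[C:4]#[CH:10]>>CO[C:4]1=[CH:10][C@H:7]2[N:3]=[N:5][C@:11]1(CC(C)C)[N:6]=[N:9]2`

The two reactions drawn here belong to one class: read from left to right, each is a Diels-Alder reaction of an azine with an alkyne.

One group is all that differs between the two structures: the substituent on C11 is a bromine atom in the bromo member and an isobutyl group, attached through its methylene end, in the isobutyl member. Everything else in the drawings is identical. Each azine is a six-membered ring of four nitrogens and two carbons, with the nitrogens in two adjacent pairs. Going round the ring, the atoms run C11, N5, N3, C7, N9, N6, and C7 carries a hydrogen. The partner is the same in both: a terminal alkyne with a methoxy group on C4 and a hydrogen on C10. For both members, two bonds form: C11-C4 and C7-C10. Nothing breaks outright, as drawn. C11-N5, C11-N6, N3-C7 and N9-C7 drop to single bonds, N5-N3 and N6-N9 rise to double bonds, and C4-C10 drops to a double bond. Worth keeping straight: the varied group sits directly on a reacting atom, C11, where a new bond forms. Each product is a bicycle with bridgeheads C11 and C7, joined by three two-atom bridges: N5-N3, N6-N9 and C4-C10. C11 still carries its bromine or isobutyl group there, and C4 its methoxy group.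

The numbers compared are electronic energies in the gas phase; a gap is called only where it is larger than 1.0 kcal/mol; both levels use one set of geometries, optimised at B3LYP-D3(BJ)/def2-SVP; the two barriers have the same kind of zero: the separated molecules.

The bromo member comes to a barrier of 9.7 kcal/mol at B3LYP-D3(BJ)/def2-SVP, the isobutyl member to one of 13.1 kcal/mol: the two lie 3.4 kcal/mol apart, and the bromo member has the lower barrier.

At B3LYP-D3(BJ)/def2-TZVP one finds a barrier of 12.8 kcal/mol for the bromo member and of 16.9 kcal/mol for the isobutyl member; the bromo member's is the lower by 4.1 kcal/mol.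

Going from B3LYP-D3(BJ)/def2-SVP to B3LYP-D3(BJ)/def2-TZVP, the barrier of the bromo member moves by +3.1 kcal/mol, that of the isobutyl member by +3.8 kcal/mol; taken as the isobutyl member's barrier less the bromo member's, the gap is +3.4 kcal/mol at B3LYP-D3(BJ)/def2-SVP and +4.1 kcal/mol at B3LYP-D3(BJ)/def2-TZVP, a move of 0.7 kcal/mol.

Across 150 counted pairs of 119 reactions in this class, a barrier's move has a median size of 2.8 kcal/mol, a gap's move one of 0.4 kcal/mol, and eight of ten gaps move by no more than 0.8 kcal/mol; taken over the 74 pairs whose gap is called at B3LYP-D3(BJ)/def2-SVP: the same order at B3LYP-D3(BJ)/def2-TZVP in 54, the other order in none, too close to call in 20; the class's count takes in this pair too.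

When a further pair of the class is taken up, the estimate of the gap at B3LYP-D3(BJ)/def2-TZVP is the gap at B3LYP-D3(BJ)/def2-SVP, to within 0.8 kcal/mol in eight cases of ten; a single barrier is another matter: its median move, 2.8 kcal/mol, is at least twice the gap's, 0.4 kcal/mol; these numbers are on the change of level alone, not on how true either level is.

Worked on this pair: a move of 0.7 kcal/mol, within the allowance of 0.8 kcal/mol; the order of the two holds, with the bromo member the lower at B3LYP-D3(BJ)/def2-SVP as at B3LYP-D3(BJ)/def2-TZVP.

How often such an estimate holds was counted on some computed cases of the class; for further cases it may hold less often.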